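`COC(=O)[N-:9][N+:6](C)=[CH2:5].N#CC[C:4]#[CH:7]>>COC(=O)[N:9]1[N:6](C)[CH2:5][CH:7]=[C:4]1CC#N`

`COC(=O)[N-:9][N+:6](C)=[CH2:5].Clc1ccc([C:4]#[CH:7])cc1>>COC(=O)[N:9]1[N:6](C)[CH2:5][CH:7]=[C:4]1c1ccc(Cl)cc1`

The two reactions shown share their class: either one, taken from left to right as drawn, is a 1,3-dipolar cycloaddition of an azomethine imine to an alkyne.

One group is swapped between the two drawings: the cyanomethyl member carries a cyanomethyl group on C4 of its alkyne, the 4-chlorophenyl member a 4-chlorophenyl ring on that same carbon. The left-hand side of each reaction holds two molecules. One is the same azomethine imine in both members: C5 is a methylene end double-bonded to N6, N6 bears a methyl group and the positive formal charge, and N9, bonded to N6, bears the negative formal charge and a methoxycarbonyl group. The other is the terminal alkyne, with C4 triple-bonded to C7 and a hydrogen on C7. The right-hand side of each reaction holds one molecule, a five-membered ring of N9, N6, C5, C7 and C4, and the formal charges are gone. Two bonds are new on the right, C5-C7 and N9-C4. The double bond C5-N6 is a single bond there, and the triple bond C7-C4 is a double bond. The changed group sits on C4 on both sides, on an atom whose bonds change: an alkyne carbon on the left, a ring carbon on the right, bonded to N9 and C7. In the cyanomethyl member a methylene carbon joins C4, and the cyano group stands on that methylene. In the 4-chlorophenyl member a benzene ring carbon joins C4, and the chlorine stands para to it on the ring.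

The structures of reactants and products were optimised once, at B3LYP-D3(BJ)/def2-SVP, and both levels use them; neither the kind of energy nor the medium changes: each number is an electronic reaction energy in the gas phase; lower means further towards the negative; at 1.0 kcal/mol or less apart, two reaction energies are too close to call; for both members the reaction energy is taken between the separate, relaxed molecules of the two sides, right-hand side less left-hand side. At M06-2X/def2-TZVP, -67.6 kcal/mol is computed as the reaction energy of the cyanomethyl member, -57.6 kcal/mol as that of the 4-chlorophenyl member, so that the cyanomethyl member lies 10.0 kcal/mol lower. The cyanomethyl member's reaction energy at ωB97M-V/def2-TZVP amounts to -71.0 kcal/mol, the 4-chlorophenyl member's to -61.5 kcal/mol; the cyanomethyl member's reaction energy is the lower of the two, by 9.5 kcal/mol. The difference, the 4-chlorophenyl member's reaction energy less the cyanomethyl member's, is what a formal exchange would cost or give: the 4-chlorophenyl member's reaction forwards together with the cyanomethyl member's backwards. Putting ωB97M-V/def2-TZVP in place of M06-2X/def2-TZVP shifts the cyanomethyl member's reaction energy by -3.4 kcal/mol and the 4-chlorophenyl member's by -3.9 kcal/mol; the difference reads +10.0 kcal/mol at M06-2X/def2-TZVP and +9.5 kcal/mol at ωB97M-V/def2-TZVP and so changes by 0.5 kcal/mol. In this class, where 263 pairs of 257 reactions are counted, the median sizes are 3.2 kcal/mol for the shift of a reaction energy and 0.3 kcal/mol for the change of a difference; in eight pairs out of ten the change stays at 0.6 kcal/mol or less; a lower member can be named at M06-2X/def2-TZVP in 212 pairs: at ωB97M-V/def2-TZVP the same member is lower in 202, the other in none, and the call is too close in 10; the pairs counted for the class include this pair. On a further pair from this class, the difference at M06-2X/def2-TZVP is kept as the estimate at ωB97M-V/def2-TZVP, with 0.6 kcal/mol either way covering eight cases out of ten; of the 212 ranked pairs the ranking survives in 202; one reaction energy alone shifts by 3.2 kcal/mol in the median, at least double the 0.3 kcal/mol of a difference; whether either level is right in itself, these counts do not say. The rule, applied to this pair, misses by 0.5 kcal/mol, within the 0.6 kcal/mol allowed; at M06-2X/def2-TZVP as at ωB97M-V/def2-TZVP, the lower reaction energy belongs to the cyanomethyl member.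

How often such an estimate holds was counted on some computed cases of the class; for further cases it may hold less often.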